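`C[C@@H:1]1[N:3]=[N:2][CH2:4][CH:7]=[C:6]1C1CC1`

What has to be made and broken here? Two bonds break, C1-N3 and C4-N2, as you can read from the reaction as drawn: `C[C@@H:1]1[N:3]=[N:2][CH2:4][CH:7]=[C:6]1C1CC1>>C/[CH:1]=[C:6](\C1CC1)[CH:7]=[CH2:4].[N:3]#[N:2]`. The step drawn here, read from left to right, is a retro-Diels-Alder loss of dinitrogen from a 3,6-dihydropyridazine to a diene. What do you have on the left? One molecule, a six-membered ring of C1, N3, N2, C4, C7 and C6, with a double bond between N2 and N3 and another between C6 and C7. And on the right? Two molecules: dinitrogen, made of N2 and N3 alone, and an open-chain diene running C1, C6, C7, C4. Now take the bonds that are drawn differently on the two sides. C1-C6 rises to a double bond. C7-C4 rises to a double bond. C6-C7 drops to a single bond. N2-N3, double in the ring, is triple in dinitrogen. What sits at the reacting atoms? C1 carries a methyl group and one hydrogen, and the drawing gives it a defined configuration. C4 is a methylene group in the ring and the terminal methylene of the diene. C6 bears the cyclopropyl group, C7 one hydrogen. In the diene, the drawing places the methyl group on C1 on the same side of the C1-C6 double bond as the cyclopropyl group on C6. Each reaction energy is taken between the separate, relaxed molecules of the two sides; one set of geometries, optimised at B3LYP-D3(BJ)/def2-SVP, serves both levels; the comparison is of electronic energies in the gas phase. For this step the calculation gives a reaction energy of -29.7 kcal/mol at B3LYP-D3(BJ)/def2-SVP and of -36.0 kcal/mol at B3LYP-D3(BJ)/def2-TZVP: a shift of -6.3 kcal/mol. Within the class, over 345 counted steps, the shift has a median of -6.1 kcal/mol, eight of ten from -6.6 kcal/mol to -5.5 kcal/mol; this step, one of those counted, lies inside that span. Given a further step of the class, take 6.1 kcal/mol off the value at B3LYP-D3(BJ)/def2-SVP, and the result estimates its reaction energy at B3LYP-D3(BJ)/def2-TZVP, with a margin of 0.6 kcal/mol, as far as that span reaches from the median; the margin tells how well the one level can stand in for the other in this class, not how accurate either is. This step by the rule: -29.7 kcal/mol less 6.1 kcal/mol comes to -35.8 kcal/mol; the value computed at B3LYP-D3(BJ)/def2-TZVP is -36.0 kcal/mol, a gap of 0.2 kcal/mol, inside the margin.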